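In `O=[S:1]1(=O)[CH2:6][C:4](c2ccccc2Cl)=[C:7](C(F)(F)F)[CH2:2]1>>O=[S:1]=O.FC(F)(F)[C:7]([C:4](c1ccccc1Cl)=[CH2:6])=[CH2:2]` two bonds have to break, C6-S1 and C2-S1, and no bond forms between atoms that were apart. Three further bonds change their order: C6-C4 rises to a double bond, C7-C2 rises to a double bond, and C4-C7 drops to a single bond. The reactant `O=[S:1]1(=O)[CH2:6][C:4](c2ccccc2Cl)=[C:7](C(F)(F)F)[CH2:2]1` is a five-membered ring closed by S1, which carries two oxygen atoms and is bonded to the two methylene carbons C6 and C2. Read around the ring, the atoms run S1, C6, C4, C7, C2 and back to S1, so the two carbons bonded to sulfur are the two ends of a chain of four carbons. C4 and C7 are the alkene carbons of the ring, joined by the one carbon-carbon double bond drawn in it. C4 bears the ortho-chlorophenyl group and C7 bears the trifluoromethyl group. These two substituents differ, so C6-S1 and C2-S1 are two different bonds. Cutting both bonds to S1 frees the chain at its two ends and leaves S1 with its two oxygen atoms, which gives sulfur dioxide, `O=S=O`. The other product is the diene `[CH2:6]=[C:4]([C:7](=[CH2:2])C(F)(F)F)c1ccccc1Cl`, in which C6 and C2 are terminal methylene carbons and C4 and C7 are the internal carbons. The double bond drawn between the internal carbons of the ring gives way to two double bonds at the ends of the chain. The ortho-chlorophenyl group stays on C4, the trifluoromethyl group stays on C7, and the bonds within these groups remain as drawn. The calculated path connects the ring to the two products in one step.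

Energies are electronic, at B3LYP-D3(BJ)/def2-SVP; the barrier is counted from the minimum at the reactant end of the path; each number in a solvent rests on single points at the gas-phase geometries and is set against the gas phase; 0.5 kcal/mol or less counts as about the same. The calculation gives this step a barrier of 20.5 kcal/mol in the gas phase. Acetonitrile raises the barrier by 1.4 kcal/mol in the conductor-like model and raises it by 1.7 kcal/mol in SMD. Toluene raises the barrier by 0.9 kcal/mol in the conductor-like model and raises it by 1.2 kcal/mol in SMD. Acetonitrile and toluene leave the barrier about where the other does, 0.5 kcal/mol apart, both in the conductor-like model. Charges are IAO charges. The labelled atoms are S1, C2, C4, C6 and C7, the atoms of the ring as drawn, where C6-S1 and C2-S1 break, C6-C4 rises to a double bond, C7-C2 rises to a double bond and C4-C7 drops to a single bond. Signs aside, the labelled atoms bear 0.66 e less charge at the transition state than at the reactant end of the path. Take 100 steps computed alike whose labelled atoms bear over 0.10 e less charge, signs aside, at the transition state: acetonitrile in the conductor-like model lowers the barrier in 31 of them, leaves it about the same in 37 and raises it in 32; this step is among the 32 with the higher barrier; in SMD acetonitrile raises this step's barrier. This step's gas-phase barrier is better taken from ωB97M-V/def2-TZVP, which on the same geometries gives 34.5 kcal/mol.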